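Let us put on the board what the forecaster could see, and what it could not. It had the lactone `C=[C:3]1[CH2:5][O:1][C:6]1=O`, a four-membered ring in which O1 joins the carbonyl carbon C6 to the methylene carbon C5, and in which C3 carries an exocyclic methylene group. It had the two products, `C=[C:3]=[CH2:5]` and `O=[C:6]=[O:1]`. It was told which ring bonds change: C6-C3 breaks and C5-O1 breaks, while C5-C3 rises to a double bond and C6-O1 rises to a double bond. It also knew the method and the medium. It had no energy, no distance and no bond order from the calculation.

How did it reason from there? The forecaster pictured O1 taking up electron density as the ring opens. It thought that C5 would carry some positive character and that the methylene group on C3 would help to spread it. On the geometry at C3 the forecaster argued that the change toward the middle carbon of the cumulene should cost little reorganisation. It expected the opening of the ring and the release of the very stable triatomic product to push the reaction along. From that the forecaster concluded that the saddle point should sit midway along the path, with both ring bonds stretched and neither one severed. For the height of the climb, the forecaster assumed a demanding thermal fragmentation, and it expected the methylene substituent to take something off the usual value. It guessed a greater stretch for the carbon-oxygen bond than for the carbon-carbon bond.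

Now we turn to the optimised structures, and we begin with geometry. At the saddle point the reacting atoms form a ring of four atoms, and the vibrational analysis there has a single imaginary frequency of 922i cm-1. We take the carbon-carbon bond of the ring and follow it from the minimum: the starting structure has a C6-C3 distance of 1.50 Å at the reactant end of the path, and the saddle point has a C6-C3 distance of 1.79 Å at the transition state. On this distance, the forecast of 1.95 Å for C6-C3 was 0.16 Å too long. Next we look at the carbon-oxygen bond in the same way. The lactone shows a C5-O1 distance of 1.46 Å at the reactant end of the path, and at the top of the path we find a C5-O1 distance of 2.18 Å at the transition state. The forecast of 2.10 Å for C5-O1 was 0.08 Å too short, which counts as a hit.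

Distances tell us where the atoms are; for how much bonding remains we need another measure, and a word on definitions belongs here: by bond order is meant the Wiberg bond order in the IAO basis, by charge the IAO charge, at B3LYP-D3(BJ)/def2-SVP. For the first ring bond, C6-C3 has made 47% of its change in bond order at the transition state. For the second, C5-O1 has made 77% of its change in bond order. Across the pair, on average the two breaking bonds stand at 62% of their change in bond order. That brings us to where the saddle point lies on the path: the blind forecast that the transition state would be central does not hold: the saddle point is late.

What remains on the board is the height of the climb. We write down the convention for the energies: barriers are counted from the minimum at the reactant end of the path; unless something else is named they are given in electronic energy, in the gas phase, at ωB97M-V/def2-TZVP//B3LYP-D3(BJ)/def2-SVP. With that settled, the fragmentation has a barrier of 53.6 kcal/mol in electronic energy above the minimum at the reactant end of the path at ωB97M-V/def2-TZVP//B3LYP-D3(BJ)/def2-SVP in the gas phase. As for the height, the blind forecast of 41.0 kcal/mol for the barrier in electronic energy above the minimum at the reactant end of the path at ωB97M-V/def2-TZVP//B3LYP-D3(BJ)/def2-SVP in the gas phase was 12.6 kcal/mol too low.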